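A: Start from the drawing, `C[C:8](=[C:6]=[O:4])[CH2:9][O:7]N`. C8 carries a methyl group, the ketene unit that runs through C6 to O4, and the methylene carbon C9. C9 bears O7, and O7 bears an amino group.

B: And the product?

A: `C[C:8]([C:6](=[O:4])[O:7]N)=[CH2:9]`. O7 now sits on C6, still with its amino group. C9 is a terminal methylene carbon.

B: Name the bonds.

A: O7-C6 forms. C9-O7 breaks. C9-C8 rises to a double bond and C8-C6 drops to a single bond. O7 moves across the chain C9, C8, C6, and these four atoms form the ring at the transition state. O4 lies outside that ring.

B: What would somebody say who has only these drawings?

A: The forecaster reasoned that the ketene carbon C6 should be electrophilic and that O7 should act as a nucleophile through its lone pairs. It therefore expected O7-C6 to begin changing ahead of C9-O7.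

B: And the shape of the path?

A: The forecaster saw nothing that would suggest an intermediate, so it expected one stage through one transition state. It also reasoned that turning a ketene into a conjugated ester should release much energy, so the transition state should lie early.

B: The height?

A: The forecaster thought that a four-membered shift would be costly in geometry, but it expected the reactivity of the ketene to moderate the barrier.

B: Then walk along the path. Conventions before anything else.

A: For the energies, the level is B3LYP-D3(BJ)/def2-SVP in the gas phase and the energies are given in electronic energy, unless something else is named; a barrier is counted from the minimum at the reactant end of the path. For the bonds, bond orders are Wiberg bond orders in the IAO basis.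

B: Where is the top of the path?

A: The transition state lies at 30% of the stretch of the path in which the bonds change. Look at O7 there, held between both carbons: 30% into the stretch of the path in which the bonds change, the electronic energy at B3LYP-D3(BJ)/def2-SVP in the gas phase stands at 43.4 kcal/mol above the minimum at the reactant end of the path; O7-C6 is 1.67 Å long (bond order 0.58), C9-O7 is 1.89 Å long (0.49).

B: What does that mean for the sequence of the two bonds?

A: The blind forecast that O7-C6 would change before C9-O7 along the path does not hold: along the path O7-C6 and C9-O7 change together.

B: How is the position of the saddle point judged?

A: By the progress of the bonds: the forecast that the transition state would be early does not hold: judged by how far the bond changes have come, the transition state is central.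

B: Now the height as a barrier, and at the second level too.

A: The geometry level yields a barrier in electronic energy above the minimum at the reactant end of the path at B3LYP-D3(BJ)/def2-SVP in the gas phase that comes to 43.4 kcal/mol. A single-point energy on the same geometry yields a barrier in electronic energy above the minimum at the reactant end of the path at ωB97M-V/def2-TZVP//B3LYP-D3(BJ)/def2-SVP in the gas phase that comes to 46.7 kcal/mol.

B: Set against the estimate from the drawings?

A: On the number itself, the blind forecast of 28.0 kcal/mol for the barrier in electronic energy above the minimum at the reactant end of the path at B3LYP-D3(BJ)/def2-SVP in the gas phase came out 15.4 kcal/mol too low.

B: What lies beyond the saddle point? Is there a resting place?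

A: Concerning the course of the path, the blind forecast that the path would run in one stage does not hold: the path runs in two stages through a single transition state, with no minimum between them.

B: Then show me the product end. I want to see where O7 stands relative to C6 and C9 once the bond changes are over.

A: At the end of the stretch the ester is in place: 100% into the stretch of the path in which the bonds change, the electronic energy at B3LYP-D3(BJ)/def2-SVP in the gas phase stands at 14.8 kcal/mol below the minimum at the reactant end of the path; O7-C6 is 1.38 Å long (bond order 0.97), C9-O7 is 2.71 Å long (0.01).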